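Student: Which bonds change when `[CH2:5]=[N:2][C:4](C)(C)[CH:6]=[O:1]` is taken over two computed steps, what molecule stands at the end of them, and how high do the saddle points lie?

Tutor: In step 1 C5-C6 forms and C4-C6 breaks. To see what that leaves behind, read the starting molecule with its labels, `C[C:4](C)([N:2]=[CH2:5])[CH:6]=[O:1]`. C4 is the carbon with four carbon or nitrogen neighbours. It bears two methyl groups, the nitrogen N2 and the aldehyde carbon C6. N2 is doubly bonded to C5, a methylene carbon at the end of the molecule. The formyl group sits on the carbon at one side of the nitrogen, and an unsubstituted methylene carbon sits at the other side.

The product of this step is `CC(C)=NCC=O`, with its labels `C[C:4](C)=[N:2][CH2:5][CH:6]=[O:1]`. Here C6 is bonded to C5, and C5 is a methylene group between N2 and the aldehyde. C4 has given up the formyl group and keeps its two methyl groups and the nitrogen. The drawn double bond has changed sides as well: C4-N2 rises to a double bond, and C5-N2 drops to a single bond. The aldehyde itself is drawn alike on both sides.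

At the saddle point the reacting atoms C4, N2, C5 and C6 form a ring of four atoms. How far has each of the two carbon-carbon bonds come there? On the measures used: the bond orders are of Wiberg's kind, in the IAO basis and the charges are IAO charges, at B3LYP-D3(BJ)/def2-SVP on the data set's geometries. The saddle point shows lengths of 2.11 Å for C4-C6 and 2.10 Å for C5-C6 at the saddle point of step 1. Beside these lengths stand a C4-C6 bond order of 0.37 and a C5-C6 bond order of 0.40. For the two bonds to nitrogen the calculation finds a C5-N2 bond order of 1.35 and a C4-N2 bond order of 1.31.

How high does this saddle point lie? The energies are electronic energies, without zero-point or thermal corrections; the level is B3LYP-D3/TZVP, the medium the gas phase; a barrier counts from the molecule before its step, optimised on its own. The RGD1 data set reports no path followed from any of these saddle points at a DFT level: it tied each to its reaction by a trained classifier; the energies, at B3LYP-D3/TZVP, are the set's; the bond orders and charges, at B3LYP-D3(BJ)/def2-SVP on its geometries, are ours. The data set lists step 1 in the opposite direction: there the side told here as the reactant is listed as the product, and the barrier told here is counted from the data set's own energies of the saddle point and of that side. The climb comes out as a barrier of 63.9 kcal/mol for step 1. With it comes a reaction energy of -5.3 kcal/mol for step 1. The way back has a reverse barrier of 69.2 kcal/mol for step 1.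

A word on the labels comes next. The labels are carried from one step into the next, so that an atom has one label throughout. Where a molecule has several like atoms, which of them gets the label is our convention, no finding.

In step 2 C6-N2 and C4-O1 form. Read the reactant of this step once again, `C[C:4](C)=[N:2][CH2:5][CH:6]=[O:1]`. N2 is doubly bonded to C4 and singly bonded to C5. C5 bears the aldehyde carbon C6, and C6 is doubly bonded to O1. The molecule holds two double bonds, one from carbon to nitrogen and one from carbon to oxygen, with the methylene group between them. One new bond joins the nitrogen to the carbonyl carbon. The other joins the carbonyl oxygen to the carbon with the two methyl groups.

That gives `CC1(C)OC2CN21`, with its labels `C[C:4]1(C)[O:1][CH:6]2[N:2]1[CH2:5]2`. Two rings have closed in this molecule. N2, C5 and C6 make a ring of three atoms. C4, O1, C6 and N2 make a ring of four atoms. The two rings share the bond between C6 and N2, and the nitrogen has three single bonds to carbon. Neither double bond is drawn in the product: C6-O1 drops to a single bond, and C4-N2 drops to a single bond. From the first structure to the last, by the labels: C5-C6, C6-N2 and C4-O1 are there at the end and were not at the start; C4-C6 was there at the start and is not at the end.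

At the saddle point of this step the reacting atoms C4, N2, C6 and O1 form a ring of four atoms. How far has each of the two new bonds come there? The optimised structure has lengths of 1.62 Å for C6-N2 and 2.03 Å for C4-O1 at the saddle point of step 2. The bond orders that belong to them are a C6-N2 bond order of 0.69 and a C4-O1 bond order of 0.38. The two former double bonds show a C6-O1 bond order of 1.23 and a C4-N2 bond order of 1.24.

And the energies of this step? Computed for it is a barrier of 61.5 kcal/mol for step 2. Beside that stands a reaction energy of 39.2 kcal/mol for step 2. The way back has a reverse barrier of 22.3 kcal/mol for step 2.

With the last structure reached, the two steps can be set on one scale. No number here says that a molecule would take this road. Each step stands in the data set as an entry of its own, and we have laid them end to end: one entry's product is the next entry's reactant, and its energies in the two entries agree within 0.05 kcal/mol.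

The opening group of statements sets the two barriers side by side and names the top of this road. Step 1's barrier, 63.9 kcal/mol, is the largest, but step 2's, 61.5 kcal/mol, lies within 3.0 kcal/mol of it: no step of this chain is called the slowest. As for the top, no point of this chain lies higher than the saddle point of step 1, 63.9 kcal/mol above the starting molecule.

The closing group places the later points on the scale of the starting molecule. Step 2's barrier, 61.5 kcal/mol, is counted from the product of step 1, which lies 5.3 kcal/mol below the starting molecule: so the saddle point of step 2 lies 56.2 kcal/mol above the starting molecule. From the starting molecule to the saddle point of step 1 this chain rises by 63.9 kcal/mol: the largest rise from any of its points to a later saddle point. Finally, the end of this chain lies 33.9 kcal/mol above the starting molecule.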